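Which bonds have to be made and broken in `COC(=O)C[C:7](COC/[CH:1]=[CH:2]/[CH:6]=[CH2:4])=[CH2:8]>>COC(=O)C[C@@:7]12COC[C@H:1]1[CH:2]=[CH:6][CH2:4][CH2:8]2`?

The step drawn here, read from left to right, is an intramolecular Diels-Alder reaction.

Two bonds form, C4-C8 and C1-C7, and no bond breaks. Among the bonds already present, C6-C2 rises to a double bond, while C4-C6, C2-C1 and C8-C7 each drop to a single bond.

What does each end of the reactant bring to these changes? The diene is the carbon chain C1, C2, C6, C4, with double bonds C2-C1 and C4-C6 linked through the single bond C6-C2. The double bond C2-C1 is drawn trans. C4 is a methylene end, and C2 and C6 each bear one hydrogen. C1 bears one hydrogen and a tether.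

The other double bond is C8-C7. C8 is a methylene end. C7 bears no hydrogen; it carries two carbon groups, a methylene attached to the methyl ester group and the far end of the tether.

What connects the two reacting parts? The tether runs from C1 to C7 through a methylene, an ether oxygen and a second methylene, so both new bonds form within one molecule.

What is new in the product? A six-membered carbon ring contains C1, C2, C6, C4, C8 and C7, with C6-C2 as its double bond. A five-membered ring containing the ether oxygen shares C1-C7 with it. C1 now bears one hydrogen and three carbons. C7 now bears four carbons, one of them the methylene attached to the ester group. C4 and C8 are now ring methylenes.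

On geometries from B3LYP-D3(BJ)/def2-SVP throughout: electronic energies in the gas phase, with barriers from the reactant at its lowest located minimum. 24.4 kcal/mol at B3LYP-D3(BJ)/def2-SVP, 26.2 kcal/mol at B3LYP-D3(BJ)/def2-TZVP: this step's barrier moves by +1.8 kcal/mol between the two. For that change the class's median is +2.9 kcal/mol over 329 steps computed alike; eight of ten lie between +1.6 kcal/mol and +4.2 kcal/mol; this step lies inside that span. Add the class's median to a barrier at B3LYP-D3(BJ)/def2-SVP: in eight of ten or more of these steps the sum lay within 1.3 kcal/mol of the barrier at B3LYP-D3(BJ)/def2-TZVP; on a next step of the class allow for as much. Held against this step: the sum, 27.3 kcal/mol, lies 1.1 kcal/mol from the barrier at B3LYP-D3(BJ)/def2-TZVP, 26.2 kcal/mol: inside the allowance.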